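The ring of reacting atoms at the saddle point of `N[C@@H:5]1[NH:4][C:7](=O)O[CH2:1]1>>[H]/[N:4]=[CH:5]\N.O=[C:7]1O[CH2:1]1` has four atoms: C1, C5, N4 and C7. A class here gathers steps in which the same bonds change; in this step a carbon-carbon bond forms, a carbon-carbon bond breaks, a carbon-nitrogen bond breaks and a carbon-nitrogen single bond becomes a double bond; its fellow members are steps that start from one molecule, from two public data sets, recomputed here. The sorting looks at the changing bonds and at which of them share an atom, at nothing beyond in the molecule; the members hold up to 10 non-hydrogen atoms.

What is the starting molecule? It is a cyclic carbamate, a five-membered ring drawn with C5, N4, C7, an oxygen and C1 in that order. C5 is a stereocentre that bears an amino group and one hydrogen. N4 bears one hydrogen. C7 is the carbonyl carbon, joined to N4 and to the ring oxygen. C1 is a methylene group between the ring oxygen and C5.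

Which bonds change? C5-C1 breaks and N4-C7 breaks. C1-C7 forms, and C5-N4 rises to a double bond.

What comes out? Two molecules stand on the product side. In `[H]/[N:4]=[CH:5]\N`, formamidine, C5 now bears the double bond to N4 beside its amino group and its hydrogen, and N4 bears that double bond and one hydrogen. In `O=[C:7]1[CH2:1]O1` the new bond closes a three-membered ring of C1, C7 and the oxygen, with C7 as its carbonyl carbon and C1 as its methylene group.

The two barriers are taken from the minimum at the reactant end of the path; one level serves throughout, B3LYP-D3(BJ)/def2-SVP in the gas phase, for geometries and harmonic frequencies too; in this class one molecule passes through the saddle point. No vibration is ever at rest; what all of them keep at absolute zero is the zero-point energy, and its change enters the barrier. With zero-point energy the barrier of this step reads 83.8 kcal/mol, in electronic energy 88.1 kcal/mol: they differ by the correction, -4.3 kcal/mol. 151 steps of the class are counted: their median correction is -3.2 kcal/mol, and four of five run from -4.2 kcal/mol to -2.4 kcal/mol; this step's correction lies under that range. For a further step of the class: its electronic barrier less 3.2 kcal/mol, margin 1.0 kcal/mol: enough in at least four of five counted steps. Here: 84.9 kcal/mol with the median correction, 83.8 kcal/mol by the calculation: 1.1 kcal/mol apart, outside the margin.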